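`CC(=O)[C:7]#[N+:3][N-:1]C.FC[C:6]#[CH:2]`

Two bonds have to be made, C7-C2 and N1-C6, and the drawing marks no bond as broken outright. Take nothing on trust and read the drawing itself: `CC(=O)[C:7]#[N+:3][N-:1]C.FC[C:6]#[CH:2]>>CC(=O)[c:7]1[n:3][n:1](C)[c:6](CF)[cH:2]1`. As drawn, from left to right, this step is a 1,3-dipolar cycloaddition of a nitrile imine to an alkyne.

Check the atoms one by one. In the left partner, C7 carries the acetyl group and is drawn with a triple bond to N3. N3 bears the formal positive charge. N1, joined to N3, bears the formal negative charge and the methyl group. In the alkyne, C6 carries the fluoromethyl group, C2 carries the lone hydrogen, and a triple bond joins the two. The drawn product has a ring of five atoms. Walk round it: C7 to N3, N3 to N1, N1 to C6, C6 to C2, C2 back to C7. The acetyl group stays on C7, the methyl group on N1 and the fluoromethyl group on C6. The bonds C7-N3, N3-N1 and C2-C6 all stand in that ring as well.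

A drawing gives no energies and no sequence. The calculation has to supply both, on stated terms. Here the level is B3LYP-D3(BJ)/def2-SVP in the gas phase, energies are told in electronic energy and a barrier is measured from the complex of the two partners, save where something else is named. Bond orders are Wiberg bond orders in the IAO basis and charges are IAO charges.

Where on the path does the transition state stand? The transition state lies at 12% of the stretch of the path in which the bonds change. How far apart are C7 and C2 there, and N1 and C6? 12% of the way along the stretch of the path in which the bonds change, the electronic energy at B3LYP-D3(BJ)/def2-SVP in the gas phase lies 6.8 kcal/mol above the complex of the two partners; C7-C2 measures 2.22 Å (bond order 0.21), N1-C6 measures 2.71 Å (0.09). How high is that climb? Computed, it comes out as a barrier that comes to 6.8 kcal/mol in electronic energy above the complex of the two partners at B3LYP-D3(BJ)/def2-SVP in the gas phase. A second calculation on that geometry returns a barrier that comes to 9.4 kcal/mol in electronic energy above the complex of the two partners at ωB97M-V/def2-TZVP//B3LYP-D3(BJ)/def2-SVP in the gas phase.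

How far have the two forming bonds moved at the transition state? At the transition state the two forming bonds stand, on average, at 12% of their change in bond order; under 40% counts as early and over 60% as late, so it is early; the per cent of the stretch measures something else, the place on the way. Do C7-C2 and N1-C6 change together, or one after the other? Along the path C7-C2 changes before N1-C6. Along the path the bonds change in one stage. Where along the stretch does each of the two bonds stand at the midpoint of its change? C7-C2 reaches half of its change at 33% of the stretch of the path in which the bonds change, and N1-C6 reaches half of its change at 63% of that stretch.

Now check C7 and C2, and N1 and C6, once more. 97% of the way along the stretch of the path in which the bonds change, the electronic energy at B3LYP-D3(BJ)/def2-SVP in the gas phase lies 82.0 kcal/mol below the complex of the two partners; C7-C2 measures 1.43 Å (bond order 1.23), N1-C6 measures 1.53 Å (1.12). The point at 97% of that stretch is not the path's end: its energy stands 24.5 kcal/mol above the minimum at the product end of the path. For the whole path the calculation records a reaction energy that comes to -106.5 kcal/mol in electronic energy between the minima at the two ends of the path at B3LYP-D3(BJ)/def2-SVP in the gas phase.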